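Which bonds have to be made and broken in `COC[C:4]#[N+:7][CH-:2][CH:3]=[C:8](C)[CH3:10]>>COC/[CH:4]=[N:7]/[CH:2]=[CH:3]\[C:8](C)=[CH2:10]`? H10-C4 forms, and H10-C10 breaks. As drawn, from left to right, this step is a [1,6] shift of hydrogen from a methyl group, cis to the dipole on the far carbon of the vinyl group, to the nitrile carbon of a C-vinyl nitrile ylide, giving a 2-azatriene.

What do you have on the left? A neutral molecule with two formal charges: N7 carries the plus and C2 carries the minus. N7 stands between C4 and C2, with a triple bond to C4 and a single bond to C2. C4 bears a methoxymethyl group and no hydrogen. C2 bears one hydrogen and is joined to C3, and C3 has a double bond to C8. C8 carries two methyl groups, and C10, the carbon of one of them, holds H10.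

And what do you have on the right? An open chain with no formal charges at all. C4 holds the former H10 beside its methoxymethyl group and has a double bond to N7. Along the chain from N7, C3-C2 rises to a double bond, C8-C3 drops to a single bond, and C10-C8 rises to a double bond. C10 is a methylene end with two hydrogens.

All energies are electronic energies in the gas phase; one set of geometries, optimised at B3LYP-D3(BJ)/def2-SVP, serves both levels; each reaction energy is taken between the reactant and the product, each at its lowest located minimum. For this step the calculation gives a reaction energy of -20.5 kcal/mol at B3LYP-D3(BJ)/def2-SVP and of -24.4 kcal/mol at ωB97M-V/def2-TZVP; that is a shift of -3.9 kcal/mol. For this class (166 counted steps), the median shift is -4.0 kcal/mol and eight of ten fall between -5.5 kcal/mol and -2.6 kcal/mol; among those counted, this step lies inside that span. With a further step of this class in hand, the estimate of the reaction energy at ωB97M-V/def2-TZVP is the value at B3LYP-D3(BJ)/def2-SVP less 4.0 kcal/mol, allowing 1.5 kcal/mol, as far as that span reaches from the median; it is the shift's spread that the margin measures: how near either level comes to the true value is another matter. On this step: -20.5 kcal/mol less 4.0 kcal/mol gives -24.5 kcal/mol; at ωB97M-V/def2-TZVP the calculation gives -24.4 kcal/mol, a gap of 0.1 kcal/mol, inside the margin; the rule aside, 3.9 kcal/mol separates the value at B3LYP-D3(BJ)/def2-SVP from the value at ωB97M-V/def2-TZVP.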